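Bonds to make and break, reading `CC(=O)Oc1ccc(/[N:7]=[C:9](\C)[N:3]=[N+:8]=[N-:5])cc1>>CC(=O)Oc1ccc(-[n:7]2[c:9](C)[n:3][n:8][n:5]2)cc1` from left to right: N7-N5 forms, and nothing breaks as drawn.

Walk the left side atom by atom. N7 carries the benzene ring, and the acetate ester sits on that ring through its oxygen, para to N7. N7 is double-bonded to C9. C9 carries a methyl group and a single bond to N3. Then N3, N8 and N5 make up the azide chain, with a formal plus on N8 and a formal minus on N5, and N5 is the terminal atom of that chain.

Now the right side. N7 still carries the benzene ring, C9 still carries the methyl group, and N5 is bonded to N7, so the chain has closed back onto N7. N8 and N5 carry no formal charge here. The product as drawn has a five-membered ring with four nitrogens and one carbon. N7-C9, C9-N3 and N8-N5 stand in both drawings, as links of the chain on the left and of the ring on the right. The ester group and the benzene ring are the same on both sides.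

As drawn, from left to right, this step is an azide-tetrazole ring closure.

The saddle point of this step and the minima on both sides were optimised at B3LYP-D3(BJ)/def2-SVP. Everything else here is a single point on those geometries, at three other levels: B3LYP/6-31G(d), then B3LYP-D3(BJ)/6-31G(d), then ωB97X-D/def2-SVP. The two that share a basis set stand side by side, and the one with a different functional closes the list.

What does each of these levels do to the barrier? How high is the barrier at each of them? And what becomes of the reaction energy between the two minima from one level to the next? Note to self: keep one order of levels throughout, and take the shifts before the heights.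

For these notes, energies are given in electronic energy at B3LYP-D3(BJ)/def2-SVP in the gas phase, unless something else is named, and a barrier is counted from the minimum at the reactant end of the path.

For this step, in electronic energy in the gas phase, the change from B3LYP-D3(BJ)/def2-SVP to B3LYP/6-31G(d)//B3LYP-D3(BJ)/def2-SVP lowers the barrier, counted from the minimum at the reactant end of the path, by 1.2 kcal/mol. Next in line, in electronic energy in the gas phase, the change from B3LYP-D3(BJ)/def2-SVP to B3LYP-D3(BJ)/6-31G(d)//B3LYP-D3(BJ)/def2-SVP lowers the barrier, counted from the minimum at the reactant end of the path, by 1.9 kcal/mol. And for the remaining level, in electronic energy in the gas phase, the change from B3LYP-D3(BJ)/def2-SVP to ωB97X-D/def2-SVP//B3LYP-D3(BJ)/def2-SVP raises the barrier, counted from the minimum at the reactant end of the path, by 1.6 kcal/mol.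

Now the heights themselves. In the calculation, with the geometry's own level at the front and the others in the same order, on the geometries optimised at B3LYP-D3(BJ)/def2-SVP, the saddle point's and those of the minima on both sides, the barrier in electronic energy above the minimum at the reactant end of the path in the gas phase comes to 14.1 kcal/mol at B3LYP-D3(BJ)/def2-SVP, 12.9 kcal/mol at B3LYP/6-31G(d), 12.1 kcal/mol at B3LYP-D3(BJ)/6-31G(d) and 15.7 kcal/mol at ωB97X-D/def2-SVP.

Now the two ends of the path, in the same order of levels. The step as drawn comes out with a -12.0 kcal/mol reaction energy in electronic energy between the minima at the two ends of the path at B3LYP-D3(BJ)/def2-SVP in the gas phase. Next in the list stands a -14.2 kcal/mol reaction energy in electronic energy between the minima at the two ends of the path at B3LYP/6-31G(d)//B3LYP-D3(BJ)/def2-SVP in the gas phase. Then comes a -15.0 kcal/mol reaction energy in electronic energy between the minima at the two ends of the path at B3LYP-D3(BJ)/6-31G(d)//B3LYP-D3(BJ)/def2-SVP in the gas phase. The list closes with a -17.1 kcal/mol reaction energy in electronic energy between the minima at the two ends of the path at ωB97X-D/def2-SVP//B3LYP-D3(BJ)/def2-SVP in the gas phase.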